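`C[S:1]C.Clc1ccc([C:8](=[O:7])[O:3][OH:5])cc1`

Two methyl groups and nothing else sit on S1, while the peroxide oxygen O5 stands between O3, which is bonded to the carbonyl carbon C8, and the hydrogen H5, in the reaction `C[S:1]C.Clc1ccc([C:8](=[O:7])[O:3][OH:5])cc1>>C[S:1](C)=[O:5].Clc1ccc([C:8]([OH:7])=[O:3])cc1`. The step drawn here, read from left to right, is an oxidation of a sulfide or thiophene at sulfur by a peracid. The sulfide `C[S:1]C` is a neutral molecule in which S1 is bonded to two carbons, one from each methyl group, and to no oxygen. The peracid `[O:7]=[C:8]([O:3][OH:5])c1ccc(Cl)cc1` contains a chain of atoms running C8, O3, O5, H5. C8 bears a double bond to O7, a single bond to O3 and a bond to a benzene ring of six carbons, and that ring carries a chlorine atom para to C8. No atom in either molecule carries a formal charge. Two bonds form in this step: S1-O5 and H5-O7. Two bonds break: O5-O3 and O5-H5. O5 leaves the peracid for sulfur, and H5 passes from O5 to O7, the carbonyl oxygen of the same molecule. The drawn bonds at C8 change as well: O3-C8 rises to a double bond and C8-O7 drops to a single bond. The methyl groups, the benzene ring and the chlorine atom take part in none of these changes. New on the right are the sulfoxide `C[S:1](C)=[O:5]`, in which S1 bears a double bond to O5 beside its two methyl groups, and the carboxylic acid `[O:3]=[C:8]([OH:7])c1ccc(Cl)cc1`, in which O3 is the carbonyl oxygen on C8 and O7 is a hydroxyl oxygen bearing the former H5. On geometries from B3LYP-D3(BJ)/def2-SVP throughout: electronic energies in the gas phase, with barriers from the separated molecules. At B3LYP-D3(BJ)/def2-SVP this step's barrier is 3.2 kcal/mol, at B3LYP-D3(BJ)/def2-TZVP 3.0 kcal/mol: a move by -0.2 kcal/mol. Over 56 steps of the class, computed alike, that change has a median of +0.6 kcal/mol; its middle eight tenths run from -0.8 kcal/mol to +2.1 kcal/mol: this step lies inside that span. A next step of this class computed alike: its barrier at B3LYP-D3(BJ)/def2-SVP plus the class's median, give or take 1.5 kcal/mol, is what to expect at B3LYP-D3(BJ)/def2-TZVP: it held in eight of ten or more of these steps. For this step the sum is 3.8 kcal/mol and the barrier at B3LYP-D3(BJ)/def2-TZVP 3.0 kcal/mol: 0.8 kcal/mol apart, within the allowance.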